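`CO[C@@:8]12[CH:9]=[CH:11][C@@H:10]([C:6](=O)[O:4]1)[C:3](SC)=[CH:2]2`

The methoxy group sits on C8, which is also bonded to the ring oxygen O4, and the methylthio group sits on C3, which is bonded to C10. C10 in turn bears the carbonyl carbon C6, and C6 is bonded to O4. The step as drawn is `CO[C@@:8]12[CH:9]=[CH:11][C@@H:10]([C:6](=O)[O:4]1)[C:3](SC)=[CH:2]2>>CO[c:8]1[cH:9][cH:11][cH:10][c:3](SC)[cH:2]1.O=[C:6]=[O:4]`. The step drawn here, read from left to right, is a retro-Diels-Alder loss of carbon dioxide from the bicyclic adduct of a 2-pyrone and an alkyne. C10-C6 and C8-O4 break, carbon dioxide leaves, and the remaining ring atoms C8, C9, C11, C10, C3 and C2 end up in a benzene ring.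

The forecaster reasoned that stretching C8-O4 would build a cationic centre at C8 and that the methoxy oxygen would stabilise it. It expected the methylthio group on C3 to assist the same polarisation. The forecaster argued that this polar help would ease the fragmentation, and it expected the nascent benzene ring to ease it further. The forecaster reasoned that the new benzene ring and the carbon dioxide molecule would outweigh the two broken sigma bonds. It expected the energy change between the separated fragments to favour the products.

A convention comes first: unless something else is named, an energy here is an electronic energy at ωB97M-V/def2-TZVP on geometries from B3LYP-D3(BJ)/def2-SVP in the gas phase, and a barrier is counted from the reactant at its lowest located minimum. The calculation gives the step an 11.0 kcal/mol barrier in electronic energy above the reactant at its lowest located minimum at ωB97M-V/def2-TZVP//B3LYP-D3(BJ)/def2-SVP in the gas phase. The blind forecast of 24.0 kcal/mol for the barrier in electronic energy above the reactant at its lowest located minimum at ωB97M-V/def2-TZVP//B3LYP-D3(BJ)/def2-SVP in the gas phase lies 13.0 kcal/mol over the calculated value.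

The path has a minimum of its own at its reactant end. The same saddle point carries an 8.6 kcal/mol barrier in electronic energy above the minimum at the reactant end of the path at ωB97M-V/def2-TZVP//B3LYP-D3(BJ)/def2-SVP in the gas phase.

The next variation keeps the structures and changes the method. With the saddle point and the minima on both sides kept as optimised at B3LYP-D3(BJ)/def2-SVP, the barrier in electronic energy above the reactant at its lowest located minimum in the gas phase comes to 7.1 kcal/mol at B3LYP-D3(BJ)/def2-SVP, 11.4 kcal/mol at M06-2X/6-311+G(d,p), 9.9 kcal/mol at ωB97X-D/def2-TZVP and 11.0 kcal/mol at ωB97M-V/def2-TZVP. Stated as a shift, going from B3LYP-D3(BJ)/def2-SVP to M06-2X/6-311+G(d,p)//B3LYP-D3(BJ)/def2-SVP, in electronic energy in the gas phase, raises the barrier, counted from the reactant at its lowest located minimum, by 4.3 kcal/mol. Likewise, going from B3LYP-D3(BJ)/def2-SVP to ωB97X-D/def2-TZVP//B3LYP-D3(BJ)/def2-SVP, in electronic energy in the gas phase, raises the barrier, counted from the reactant at its lowest located minimum, by 2.8 kcal/mol.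

The continuum models come last. Going from the gas phase to a conductor-like polarizable continuum model of acetonitrile at B3LYP-D3(BJ)/def2-SVP, in electronic energy, lowers the barrier, counted from the reactant at its lowest located minimum, by 1.9 kcal/mol. A second model of the same solvent gives a shift of its own: going from the gas phase to the SMD (solvation model based on density) continuum model of acetonitrile at B3LYP-D3(BJ)/def2-SVP, in electronic energy, lowers the barrier, counted from the reactant at its lowest located minimum, by 1.5 kcal/mol. In a third case, going from the gas phase to the SMD (solvation model based on density) continuum model of toluene at B3LYP-D3(BJ)/def2-SVP, in electronic energy, moves the barrier, counted from the reactant at its lowest located minimum, by 0.7 kcal/mol, which counts as about the same.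

The path ends with a -45.7 kcal/mol reaction energy in electronic energy between the minima at the two ends of the path at ωB97M-V/def2-TZVP//B3LYP-D3(BJ)/def2-SVP in the gas phase. The calculation also has a -52.3 kcal/mol reaction energy in electronic energy between the minima at the two ends of the path at B3LYP-D3(BJ)/def2-SVP in the gas phase. The step shows a -39.0 kcal/mol reaction energy in electronic energy between the separate, relaxed molecules of the two sides at ωB97M-V/def2-TZVP//B3LYP-D3(BJ)/def2-SVP in the gas phase. The blind forecast of -48.0 kcal/mol for the reaction energy in electronic energy between the separate, relaxed molecules of the two sides at ωB97M-V/def2-TZVP//B3LYP-D3(BJ)/def2-SVP in the gas phase lies 9.0 kcal/mol under the calculated value.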